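In `C[Si:4](C)(C)[N:1](c1cccc(C#N)c1)[CH:5]=[O:2]>>C[Si:4](C)(C)[O:2]/[CH:5]=[N:1]/c1cccc(C#N)c1`, one bond has to be made: Si4-O2 forms. One bond has to be broken: Si4-N1 breaks. The step drawn here, read from left to right, is a 1,3-shift of a silyl group from nitrogen to oxygen. The reactant is a formamide with three substituents on N1: the trimethylsilyl group through Si4, the formyl group through C5, and a six-membered benzene ring that carries a cyano group meta to N1. Si4 bears three methyl groups and, as its fourth neighbour, N1. C5 bears one hydrogen, a single bond to N1 and a double bond to O2. O2 has C5 as its sole neighbour. N1 and O2 are each bonded to C5, which places the start and the end of the shift on neighbours of the same carbon. In the product, N1-C5 rises to a double bond and C5-O2 drops to a single bond; O2 now bears Si4 and C5, and N1 bears C5 and the ring. The product is a silyl imidate, drawn with the E configuration at the N1-C5 double bond. Both structures are drawn as neutral molecules, with a formal charge on no atom. Both barriers are electronic energies in the gas phase, counted from the reactant at its lowest located minimum, on geometries from B3LYP-D3(BJ)/def2-SVP. Between B3LYP-D3(BJ)/def2-SVP and B3LYP-D3(BJ)/def2-TZVP this step's barrier moves by -0.1 kcal/mol: from 20.0 kcal/mol to 19.9 kcal/mol. The class's own record, 185 steps computed alike: a median move of -0.5 kcal/mol, eight of ten from -0.9 kcal/mol to -0.2 kcal/mol: this step lies over the upper end of that span. In eight of ten or more of these steps the class's median, added to the barrier at B3LYP-D3(BJ)/def2-SVP, gave the barrier at B3LYP-D3(BJ)/def2-TZVP to within 0.4 kcal/mol: on a next step of the class computed alike allow for that much. 0.1 kcal/mol is this step's miss with nothing added, 0.4 kcal/mol its miss with the median added (20.0 kcal/mol gives 19.5 kcal/mol, against 19.9 kcal/mol at B3LYP-D3(BJ)/def2-TZVP); the second is within the allowance; for this one step adding the median widens the miss; the allowance is the greater distance from the median to an end of the span, so a step past the end nearer the median may still lie within it. This step is one of the 185 steps counted.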